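A: Look at the drawn reactant, `O=CC[C@:6]1(F)[N:2]=[N:7]1`. C6, N2 and N7 make up a three-membered ring, and the two nitrogens share a double bond. C6 carries a fluorine and a methylene group, and that methylene carries an aldehyde group. Neither nitrogen bears a further group.

B: And the step itself?

A: It is drawn as `O=CC[C@:6]1(F)[N:2]=[N:7]1>>O=CC[C:6]F.[N:2]#[N:7]`.

A: The step drawn here, read from left to right, is a loss of dinitrogen from a diazirine to a carbene.

B: Which bonds have to change?

A: Two bonds break, C6-N2 and C6-N7. No new bond is drawn at C6. Between N2 and N7 the drawing goes from a double bond to a triple bond, and the pair leaves as `N#N`. In `O=CC[C:6]F`, C6 keeps just the fluorine and the methylene.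

B: Both ring bonds to C6 are drawn alike. Does the saddle point keep them alike? How long is each one there, and what are they in the ring to begin with?

A: The reactant has C6-N2 at 1.43 Å at the reactant end of the path and C6-N7 at 1.43 Å. The optimised saddle point has lengths of 2.02 Å for C6-N2 and 1.71 Å for C6-N7 at the transition state.

B: Lengths leave the bonding itself open. What can be said beyond them?

A: Here the bond orders are of Wiberg's kind, in the IAO basis and the charges are IAO charges, at B3LYP-D3(BJ)/def2-SVP. The saddle point carries a C6-N2 bond order of 0.54 at the transition state and a C6-N7 bond order of 0.69, beside an N2-N7 bond order of 2.34.

B: How far has each ring bond come, then?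

A: In the calculation, C6-N2 has made 46% of its change in bond order, and C6-N7 has made 29% of its change in bond order. On average the two breaking bonds stand at 37% of their change in bond order, and the step has a synchronicity of 0.79 at the transition state.

B: Where does that place the saddle point between the ring and the separated products, and how does the path run?

A: The transition state is early, and along the path the bonds change in one stage.

B: Does charge shift at the ring carbon on the way there?

A: The calculation places a charge of 0.43 e on C6 at the reactant end of the path and a charge of 0.25 e on C6 at the transition state.

B: Now the energy. How high is the climb?

A: For this, energies are given in electronic energy at ωB97M-V/def2-TZVP//B3LYP-D3(BJ)/def2-SVP in the gas phase and a barrier is counted from the minimum at the reactant end of the path, unless something else is named. The ring opens with a barrier that comes to 35.7 kcal/mol above the minimum at the reactant end of the path, in electronic energy at ωB97M-V/def2-TZVP//B3LYP-D3(BJ)/def2-SVP in the gas phase.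

B: Does a surrounding medium move that number?

A: The barrier, counted from the reactant at its lowest located minimum, rises by 1.5 kcal/mol on the way from the gas phase into the SMD (solvation model based on density) continuum model of acetonitrile, at B3LYP-D3(BJ)/def2-SVP, in electronic energy.

B: And where does the step end, with the carbene and the nitrogen molecule apart?

A: The step closes with a 5.9 kcal/mol reaction energy between the minima at the two ends of the path, in electronic energy at ωB97M-V/def2-TZVP//B3LYP-D3(BJ)/def2-SVP in the gas phase.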